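The diene `[CH2:3]=[CH:1]/[CH:9]=[CH:4]/C(F)(F)F` carries a trifluoromethyl group on C4, one end of its four-carbon chain C4, C9, C1, C3; the other end, C3, is a plain methylene. The alkene `[CH2:5]=[CH:7]C(=O)OC` carries a methyl ester group on C7, while C5 is again a methylene end. With its labels the whole step is `FC(F)(F)/[CH:4]=[CH:9]/[CH:1]=[CH2:3].COC(=O)[CH:7]=[CH2:5]>>COC(=O)[C@H:7]1[C@@H:4](C(F)(F)F)[CH:9]=[CH:1][CH2:3][CH2:5]1`.

Which bonds must change? The two methylene ends meet, so that C3-C5 forms, and the two substituted carbons meet, so that C4-C7 forms. In the product the trifluoromethyl group and the ester group therefore stand on neighbouring ring carbons. Within the diene, C3-C1 drops to a single bond and C9-C4 drops to a single bond, while C1-C9 rises to a double bond. In the alkene, C5-C7 drops to a single bond. The product `COC(=O)[C@@H]1CCC=C[C@@H]1C(F)(F)F` is a cyclohexene.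

What shape does the saddle point have? In the optimised structure the reacting atoms form a ring of six atoms, the diene is s-cis, and the approach is endo. This geometry, like those of the minima on both sides, was found at B3LYP-D3(BJ)/def2-SVP in the gas phase; every other level named below is a single point on those geometries.

How high is the barrier, and how does the number depend on the level that is asked? A convention comes before any energy: unless something else is named, an energy here is an electronic energy at B3LYP-D3(BJ)/def2-SVP in the gas phase, and a barrier is counted from the separated molecules. At the level of the geometries themselves the calculation finds a barrier in electronic energy above the separated molecules at B3LYP-D3(BJ)/def2-SVP in the gas phase that comes to 8.2 kcal/mol. The step ends with a reaction energy in electronic energy between the separate, relaxed molecules of the two sides at B3LYP-D3(BJ)/def2-SVP in the gas phase that comes to -46.6 kcal/mol.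

What does the level with the nearest name give? The single points yield a barrier in electronic energy above the separated molecules at B3LYP/6-31G(d)//B3LYP-D3(BJ)/def2-SVP in the gas phase that comes to 19.3 kcal/mol. As for the shift, set against B3LYP-D3(BJ)/def2-SVP, B3LYP/6-31G(d)//B3LYP-D3(BJ)/def2-SVP raises the barrier, counted from the separated molecules, by 11.1 kcal/mol, both in electronic energy in the gas phase. For the two sides of the step this level has a reaction energy in electronic energy between the separate, relaxed molecules of the two sides at B3LYP/6-31G(d)//B3LYP-D3(BJ)/def2-SVP in the gas phase that comes to -36.5 kcal/mol.

What comes of keeping that basis set under another name? Here the saddle point stands at a barrier in electronic energy above the separated molecules at M06-2X/6-31G(d)//B3LYP-D3(BJ)/def2-SVP in the gas phase that comes to 10.6 kcal/mol. Set against B3LYP-D3(BJ)/def2-SVP, M06-2X/6-31G(d)//B3LYP-D3(BJ)/def2-SVP raises the barrier, counted from the separated molecules, by 2.5 kcal/mol, both in electronic energy in the gas phase. The product side is reached with a reaction energy in electronic energy between the separate, relaxed molecules of the two sides at M06-2X/6-31G(d)//B3LYP-D3(BJ)/def2-SVP in the gas phase that comes to -52.6 kcal/mol.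

And the remaining level, which shares its basis set with the geometries? It returns a barrier in electronic energy above the separated molecules at ωB97X-D/def2-SVP//B3LYP-D3(BJ)/def2-SVP in the gas phase that comes to 12.5 kcal/mol, and beside it a reaction energy in electronic energy between the separate, relaxed molecules of the two sides at ωB97X-D/def2-SVP//B3LYP-D3(BJ)/def2-SVP in the gas phase that comes to -54.3 kcal/mol. Set against B3LYP-D3(BJ)/def2-SVP, ωB97X-D/def2-SVP//B3LYP-D3(BJ)/def2-SVP raises the barrier, counted from the separated molecules, by 4.4 kcal/mol, both in electronic energy in the gas phase. Outside that comparison, ωB97M-V/def2-TZVP, which benchmarks usually find more accurate, gives this step a barrier of 16.3 kcal/mol and a reaction energy of -46.3 kcal/mol on the same geometries.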